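On seeing the structures the forecaster thought first of the six-membered lactone ring and judged that its diene character would be moderate. The step as drawn is `C[c:3]1oc(=O)[cH:5][cH:8][cH:6]1.OC[C:9]#[CH:2]>>C[C@@:3]12OC(=O)[C@@H:5]([CH:8]=[CH:6]1)[CH:2]=[C:9]2CO`. As drawn, from left to right, this step is a Diels-Alder reaction of a 2-pyrone with an alkyne. Partner A is `C[c:3]1[cH:6][cH:8][cH:5]c(=O)o1`, which bears C3, C5, C6 and C8, and partner B is `[CH:2]#[C:9]CO`, which bears C2 and C9. In partner A, C3 carries the methyl group and the ring oxygen, while C5 stands next to the carbonyl carbon of the lactone. In partner B, C9 carries the hydroxymethyl group and C2 is the terminal alkyne carbon. Two bonds form, C5-C2 and C3-C9, and they close a bicyclic product in which the lactone forms a bridge. On the way from ring to bicycle, C8-C6 rises to a double bond, while C5-C8 and C6-C3 drop to a single bond. Between C2 and C9 the drawn triple bond becomes a double bond.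

The forecaster reasoned that the alkyne would bring no activation of its own, with a hydroxymethyl group that offered no conjugation. Poorly matched frontier orbitals were expected as well. The forecaster expected the barrier to reflect both limitations. For the geometry the forecaster expected the shorter forming bond at C5-C2, between the carbon beside the carbonyl and the alkyne terminus. The forecaster expected C3-C9 to stay the longer one, since methyl would meet hydroxymethyl there. The forecaster reasoned from the bridged product and the poorly paired orbitals that the transition state would be central.

The account now passes to the calculation. The level is ωB97M-V/def2-TZVP//B3LYP-D3(BJ)/def2-SVP in the gas phase and the energies are given in electronic energy, unless something else is named; a barrier is counted from the separated molecules. What do the frontier orbitals of the separated molecules look like? Partner A has the HOMO of partner A at -6.5 eV at B3LYP-D3(BJ)/def2-SVP and the LUMO of partner A at -1.7 eV at B3LYP-D3(BJ)/def2-SVP. Partner B has the HOMO of partner B at -7.5 eV at B3LYP-D3(BJ)/def2-SVP and the LUMO of partner B at 0.4 eV at B3LYP-D3(BJ)/def2-SVP. Of the two possible pairings of occupied and empty orbitals, the gap from the HOMO of partner B to the LUMO of partner A at B3LYP-D3(BJ)/def2-SVP, 5.7 eV, is smaller than the gap from the HOMO of partner A to the LUMO of partner B at B3LYP-D3(BJ)/def2-SVP, 6.9 eV.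

How high is the climb from the separated molecules to the saddle point? A first figure is a 17.9 kcal/mol barrier in electronic energy above the separated molecules at B3LYP-D3(BJ)/def2-SVP in the gas phase. The reference figure for this discussion is a 23.1 kcal/mol barrier in electronic energy above the separated molecules at ωB97M-V/def2-TZVP//B3LYP-D3(BJ)/def2-SVP in the gas phase. The blind forecast of 29.0 kcal/mol for the barrier in electronic energy above the separated molecules at ωB97M-V/def2-TZVP//B3LYP-D3(BJ)/def2-SVP in the gas phase came out 5.9 kcal/mol too high.

What does it cost to bring the two molecules into their shapes at the saddle point? Bending each partner has its price, and the electronic distortion energy of partner B at B3LYP-D3(BJ)/def2-SVP in the gas phase, 15.3 kcal/mol, is smaller than that of partner A, 20.2 kcal/mol. Set against this cost stands an electronic interaction energy of -17.5 kcal/mol between the two distorted partners at the transition state at B3LYP-D3(BJ)/def2-SVP in the gas phase. The step as a whole, from one side of the equation to the other, has a reaction energy in electronic energy between the separate, relaxed molecules of the two sides at ωB97M-V/def2-TZVP//B3LYP-D3(BJ)/def2-SVP in the gas phase that comes to -38.9 kcal/mol.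

The geometry of the saddle point comes next, one forming bond at a time. The optimised structure has C5-C2 at 2.17 Å at the transition state. The forecast of 2.12 Å for C5-C2 came out 0.05 Å too short, which counts as a hit. The second forming bond stands in the same structure with C3-C9 at 2.27 Å. The forecast of 2.32 Å for C3-C9 came out 0.05 Å too long, which counts as a hit. For scale, the path ends with C5-C2 at 1.52 Å at the product end of the path and C3-C9 at 1.54 Å.

Distances alone leave open how much bonding is present, and bond orders speak to that. The charges are IAO charges and the bond orders are of Wiberg's kind, in the IAO basis, at B3LYP-D3(BJ)/def2-SVP. The two new bonds show a bond order of 0.36 for C5-C2 at the transition state and a bond order of 0.31 for C3-C9. Within the old ring the computed structure has a bond order of 1.47 for C8-C6, a bond order of 1.37 for C5-C8 and a bond order of 1.34 for C6-C3. The alkyne unit shows a bond order of 2.43 for C2-C9. Between the two molecules, partner A has given up 0.03 e of charge at the transition state, and partner B has taken up 0.03 e of charge at the transition state.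

How far has each new bond come on its way to the product? C5-C2 has made 36% of its change in bond order at the transition state, and C3-C9 has made 33% of its change in bond order. At the transition state, C5-C2 and C3-C9 are about equally far along, with a synchronicity of 0.95 at the transition state. The path has a single stage. On average the two forming bonds stand at 34% of their change in bond order at the transition state. As to where the saddle point stands between the two ends, the blind forecast that the transition state would be central does not hold: the transition state is early.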